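`CO[B:6](OC)[C@@H:1]1[CH:2]=[CH:5][CH:4]=[C:3]1Br`

Read straight off the drawing: C1 is the one saturated carbon of the ring, and it bears a hydrogen and the boron B6, which itself carries two methoxy groups. Next to C1 stand C2, with a hydrogen of its own, and C3, which bears bromine. The whole reaction as drawn, labels included: `CO[B:6](OC)[C@@H:1]1[CH:2]=[CH:5][CH:4]=[C:3]1Br>>CO[B:6](OC)[C@H:2]1[CH:1]=[C:3](Br)[CH:4]=[CH:5]1`. The step drawn here, read from left to right, is a [1,5]-sigmatropic shift of a boryl group around a cyclopentadiene ring. The reactant's ring has five carbons and two double bonds, C2-C5 and C4-C3, linked through the single bond C5-C4. At boron, B6-C1 breaks and B6-C2 forms, which puts the boryl group on the neighbouring ring carbon. In the ring, C2-C5 drops to a single bond and C4-C3 drops to a single bond, while C1-C3 rises to a double bond and C5-C4 rises to a double bond. New in the product: C2 is the saturated ring carbon, bearing boron and hydrogen, and C1 keeps one hydrogen as its sole substituent. On geometries from B3LYP-D3(BJ)/def2-SVP throughout: electronic energies in the gas phase, with barriers from the reactant at its lowest located minimum. -0.3 kcal/mol: by so much this step's barrier moves from B3LYP-D3(BJ)/def2-SVP, 14.8 kcal/mol, to ωB97M-V/def2-TZVP, 14.5 kcal/mol. The moves of 92 steps computed alike in its class have the median -0.7 kcal/mol; eight of ten of those steps lie between -2.2 kcal/mol and +0.2 kcal/mol: this step lies inside that span. The class's median move, -0.7 kcal/mol, is smaller than the allowance, so it is the allowance that counts; the class's median added to the barrier at B3LYP-D3(BJ)/def2-SVP estimates the barrier at ωB97M-V/def2-TZVP for a next step computed alike, 1.5 kcal/mol being the allowance: in the class itself that held for eight of ten or more of the steps. Before anything is added, this step's two barriers stand 0.3 kcal/mol apart; the sum comes to 14.1 kcal/mol with the median, 0.4 kcal/mol away: within the allowance; here the barrier at B3LYP-D3(BJ)/def2-SVP taken as it is lies nearer than the sum. This step belongs to the 92 steps counted.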